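What sits on the reacting atoms? Take the two molecules as drawn, `C1C[N+:4]([O-:9])=[CH:2]C1` and `C1COC(C[C:8]#[CH:6])O1`. In the ring molecule, a five-membered ring holds N4, which has a formal positive charge, carries O9 with a formal negative charge, and is doubly bonded to C2. C2 bears one hydrogen, and both C2 and N4 have a ring methylene as neighbour. In the alkyne, C6 and C8 share the triple bond. C6 is the terminal carbon and carries a hydrogen. C8 carries a methylene that leads on to a second five-membered ring, one with two oxygen atoms. That substituent is all that tells the two alkyne carbons apart.

Which alkyne carbon goes to which end, C2 or O9? Two pairings can be drawn. One is `C1C[N+:4]([O-:9])=[CH:2]C1.C1COC(C[C:8]#[CH:6])O1>>C1C[N:4]2[O:9][C:8](CC3OCCO3)=[CH:6][C@@H:2]2C1`: C2-C6 and O9-C8 form, and the product is `C1=C(CC2OCCO2)ON2CCC[C@@H]12`. This is the substituted carbon at oxygen path. The other is `C1C[N+:4]([O-:9])=[CH:2]C1.C1COC(C[C:8]#[CH:6])O1>>C1C[N:4]2[O:9][CH:6]=[C:8](CC3OCCO3)[C@@H:2]2C1`: C2-C8 and O9-C6 form, and the product is `[CH:6]1=[C:8](CC2OCCO2)[C@@H:2]2CCC[N:4]2[O:9]1`. This is the substituted carbon at carbon path. Each product holds a new five-membered ring of C2, N4, O9, C6 and C8, and in each C2-N4 drops to a single bond and C6-C8 to a double bond.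

What could be said from the drawings alone? The forecaster judged that C2 would be less exposed than O9. The forecaster reasoned that the arm on C8 would have more room beside O9. The forecaster argued that the occupied frontier orbital of the alkyne would be larger on C6. It reasoned that the ring molecule would accept mostly at C2. The best orbital match should then join C2 to C6 and leave O9 to bond with C8. The forecaster expected that the path forming C2-C6 and O9-C8 would have the lower barrier.

Unless the sentence names something else, read every energy as electronic energy at ωB97M-V/def2-TZVP on geometries from B3LYP-D3(BJ)/def2-SVP in the gas phase and every barrier as measured from the separated molecules. The blind forecast that the substituted carbon at oxygen path would have the lower barrier does not hold: the barrier in electronic energy above the separated molecules at ωB97M-V/def2-TZVP//B3LYP-D3(BJ)/def2-SVP in the gas phase on the substituted carbon at carbon path, 12.3 kcal/mol, and that on the substituted carbon at oxygen path, 11.9 kcal/mol, are about the same.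

The next thing to ask is how far each path has come at its saddle point, and that needs a measure. By bond order is meant the Wiberg bond order in the IAO basis, by charge the IAO charge, at B3LYP-D3(BJ)/def2-SVP. The transition state is early in both paths. How far has each new bond come? C2-C6 has made 36% of its change in bond order at the transition state of the substituted carbon at oxygen path, and O9-C8 has made 28% of its change in bond order. Turning to the other pairing, C2-C8 has made 33% of its change in bond order at the transition state of the substituted carbon at carbon path, and O9-C6 has made 32% of its change in bond order. In the calculation, at the transition state of the substituted carbon at carbon path, C2-C8 and O9-C6 are about equally far along.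

How far apart do the two barriers lie, then? The barrier in electronic energy above the separated molecules at ωB97M-V/def2-TZVP//B3LYP-D3(BJ)/def2-SVP in the gas phase of the substituted carbon at oxygen path and that of the substituted carbon at carbon path lie 0.4 kcal/mol apart, which counts as about the same. The substituted carbon at oxygen path and the substituted carbon at carbon path lie too close to name a winner.

Can the far end of each path tell them apart? For the two products, the reaction energy in electronic energy between the separate, relaxed molecules of the two sides at ωB97M-V/def2-TZVP//B3LYP-D3(BJ)/def2-SVP in the gas phase on the substituted carbon at carbon path, -50.5 kcal/mol, and that on the substituted carbon at oxygen path, -51.0 kcal/mol, are about the same.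

What about the charges at the two saddle points? Start with the atoms of the ring molecule, which keep their roles in both pairings. For C2, the charge on C2 at the transition state of the substituted carbon at carbon path, -0.04 e, and that at the transition state of the substituted carbon at oxygen path, -0.03 e, are about the same. For O9, the charge on O9 at the transition state of the substituted carbon at carbon path, -0.41 e, is more positive than that at the transition state of the substituted carbon at oxygen path, -0.45 e. The alkyne carbons swap partners between the paths, and they need a look one path at a time. The pairing that joins C6 to C2 has a charge of -0.29 e on C6 at the transition state of the substituted carbon at oxygen path and a charge of 0.03 e on C8. The pairing that joins C8 to C2 has a charge of -0.12 e on C8 at the transition state of the substituted carbon at carbon path and a charge of -0.15 e on C6.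

One question remains: how do the two barriers stand at the level that supplied the geometries? Here, the barrier in electronic energy above the separated molecules at B3LYP-D3(BJ)/def2-SVP in the gas phase on the substituted carbon at oxygen path, 5.8 kcal/mol, is lower than that on the substituted carbon at carbon path, 6.9 kcal/mol.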